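`C[C@@:8]1(c2cccc(Cl)c2)[CH:2]=[CH:1][O:5]1`

O5-C8 breaks, O5-C1 rises to a double bond, C2-C8 rises to a double bond, and C1-C2 drops to a single bond. The whole change is written `C[C@@:8]1(c2cccc(Cl)c2)[CH:2]=[CH:1][O:5]1>>C/[C:8](c1cccc(Cl)c1)=[CH:2]/[CH:1]=[O:5]`. The reactant, `C[C@@]1(c2cccc(Cl)c2)C=CO1`, is a four-membered ring of three carbon atoms and one oxygen atom. With its labels it reads `C[C@@:8]1(c2cccc(Cl)c2)[CH:2]=[CH:1][O:5]1`. O5 is the ring oxygen and joins C1 to C8. C1 and C2 are the two ring carbons that share the ring's double bond, and each of them carries one hydrogen. C8 is the saturated ring carbon and bears no hydrogen. Its two groups outside the ring are a methyl group and a chlorophenyl group, in which the chlorine stands meta to the carbon attached to C8. With O5 and C2 as its other neighbours, C8 has four different substituents. It is the one stereocentre of the reactant, and the drawing fixes its configuration. The aryl ring and its chlorine stand outside the set of bonds that change.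

The product, `C/C(=C/C=O)c1cccc(Cl)c1`, labelled `C/[C:8](c1cccc(Cl)c1)=[CH:2]/[CH:1]=[O:5]`, is an open-chain isomer of the reactant, and O5 and C8 are the two ends of its chain. O5 is now the oxygen of an aldehyde group, and C1 is the carbon of that group, still with its hydrogen. C2 keeps its hydrogen and links C1 to C8. The methyl group and the chlorophenyl group both stay on C8. C8 has three neighbours in the product and is not a stereocentre there; the stereogenic unit is now the double bond between C2 and C8. As drawn, the chlorophenyl group stands on the same side of that double bond as C1, and the methyl group stands on the opposite side.

As drawn, this reaction is a four-electron ring opening of a 2H-oxete; a card of that class is counted over 30 such reactions that we have computed ourselves, each with a path that joins its two ends; all of them are computed here along the path that forms the new stereogenic double bond in the (Z) form, and have an aryl or hetaryl group as their varied group. At ωB97M-V/def2-TZVP//B3LYP-D3(BJ)/def2-SVP in the gas phase, all energies are electronic; a barrier counts from the minimum at the reactant end of the path. On the card the middle eight tenths of the barriers run from 26.4 kcal/mol to 31.3 kcal/mol, around a median of 29.4 kcal/mol. Tried on its own members, each left out in turn, the median of the others misses the calculated barrier by 1.8 kcal/mol on the mean; 53% of these estimates lie within two kcal/mol. Made without this reaction, the estimate is 29.5 kcal/mol. Its calculated barrier is 26.5 kcal/mol. That lies at the lower edge of the span of the card's middle eight tenths. The estimate missed by 3.0 kcal/mol, too high; that is larger than the card's mean error of 1.8 kcal/mol. At the saddle point, for O5-C8 the card's middle eight tenths run from 2.04 Å to 2.08 Å, the card's estimate is 2.06 Å, the calculated length 2.08 Å. As judged by how far its bonds have changed, the saddle point is central.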